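A: Start from the drawn reaction: `COC[Si:4](C)(C)[N:6](C)[C:7](C)=[O:3]>>COC[Si:4](C)(C)[O:3]/[C:7](C)=[N:6]/C`. The forecaster pictured silicon swinging from N6 over to the carbonyl oxygen O3.

B: Before we follow that thought, what is bonded to what?

A: On the left, Si4 carries two methyl groups and a methoxymethyl group, and its fourth bond goes to N6. N6 also bears a methyl group and the carbonyl carbon C7. C7 holds a methyl group and the oxygen O3. On the right, Si4 is bonded to O3, and C7 is double-bonded to N6. Neither drawn structure contains a ring.

B: Which bonds change, then?

A: Si4-O3 forms and Si4-N6 breaks. N6-C7 rises to a double bond and C7-O3 drops to a single bond. The methoxymethyl group and the methyl groups stay where they are drawn.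

B: Name the step.

A: The step drawn here, read from left to right, is a 1,3-shift of a silyl group from nitrogen to oxygen.

B: What path did the forecaster imagine?

A: The forecaster pictured a cyclic arrangement of Si4, N6, C7 and O3, with silicon tied to both nitrogen and oxygen at once. It reasoned that silicon would readily accept a fifth ligand. It thought that the methoxymethyl group would make silicon slightly more Lewis acidic.

B: And the cost of that arrangement?

A: The forecaster judged that the shift would cost more than a simple conformational change. It expected the cost to stay well below bond homolysis.

B: What should the saddle point look like on that reasoning?

A: The forecaster reasoned that nitrogen and oxygen were elements of similar size. It judged that the two ends of the path would be nearly balanced in energy. The forecaster concluded that the transition state should be roughly symmetric and central along the path. Both bonds at silicon were thought to be stretched to about the same distance.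

B: Now the calculation. What kind of point is the saddle?

A: The saddle point has a single imaginary frequency of 143i cm-1. Of the stretching of the two forming and breaking bonds in the imaginary mode, Si4-O3 makes up 53%.

B: Take the bond that breaks.

A: The computed structures have an Si4-N6 distance of 1.81 Å at the reactant end of the path and an Si4-N6 distance of 2.03 Å at the transition state. The forecast of 2.05 Å for Si4-N6 was 0.02 Å too long, which counts as a hit.

B: And the bond that forms?

A: The saddle point has an Si4-O3 distance of 1.95 Å. The forecast of 2.05 Å for Si4-O3 was 0.10 Å too long, which counts as a hit. The path then ends with an Si4-O3 distance of 1.72 Å at the product end of the path.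

B: How do the electrons look along the way?

A: The bond orders are of Wiberg's kind, in the IAO basis and the charges are IAO charges, at B3LYP-D3(BJ)/def2-SVP. On Si4 the calculation has a charge of 1.16 e on Si4 at the reactant end of the path, then a charge of 1.18 e on Si4 at the transition state. N6 has a charge of -0.43 e on N6 at the reactant end of the path, then a charge of -0.35 e on N6 at the transition state. O3 has a charge of -0.50 e on O3 at the reactant end of the path, then a charge of -0.54 e on O3 at the transition state.

B: How far have the bonds come?

A: The saddle point carries a bond order of 0.44 for Si4-O3 and a bond order of 0.46 for Si4-N6. Around C7 it carries a bond order of 1.53 for N6-C7 and a bond order of 1.29 for C7-O3. Si4-O3 has made 59% of its change in bond order, and Si4-N6 has made 43% of its change in bond order. The two forming and breaking bonds have made 51% of their change in bond order on average. The blind forecast that the transition state would be central holds: the saddle point is central.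

B: Now the energy.

A: Unless something else is named, an energy here is an electronic energy at ωB97M-V/def2-TZVP on geometries from B3LYP-D3(BJ)/def2-SVP in the gas phase, and a barrier is counted from the minimum at the reactant end of the path. The step comes with a 1.5 kcal/mol reaction energy in electronic energy between the minima at the two ends of the path at ωB97M-V/def2-TZVP//B3LYP-D3(BJ)/def2-SVP in the gas phase.

B: What does a continuum surrounding do to the climb?

A: Going from the gas phase to a conductor-like polarizable continuum model of acetonitrile at B3LYP-D3(BJ)/def2-SVP, in electronic energy, raises the barrier, counted from the reactant at its lowest located minimum, by 1.3 kcal/mol. Going from the gas phase to a conductor-like polarizable continuum model of toluene at B3LYP-D3(BJ)/def2-SVP, in electronic energy, moves the barrier, counted from the reactant at its lowest located minimum, by 0.6 kcal/mol, which counts as about the same.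

B: And the height itself, method by method?

A: With the saddle point and the minima on both sides kept as optimised at B3LYP-D3(BJ)/def2-SVP, the barrier in electronic energy above the minimum at the reactant end of the path in the gas phase comes to 13.8 kcal/mol at B3LYP-D3(BJ)/def2-SVP, 14.8 kcal/mol at M06-2X/6-311+G(d,p), 12.2 kcal/mol at M06-2X/6-31G(d), 13.8 kcal/mol at ωB97X-D/def2-SVP and 11.7 kcal/mol at ωB97M-V/def2-TZVP. The blind forecast of 27.0 kcal/mol for the barrier in electronic energy above the minimum at the reactant end of the path at ωB97M-V/def2-TZVP//B3LYP-D3(BJ)/def2-SVP in the gas phase was 15.3 kcal/mol too high.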